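Look first at what hangs on the reacting atoms. One molecule is `C/[N+:5]([CH2-:9])=[CH:6]\[C:7](C)=[O:8]`. Its N5 carries a methyl group and sits between two carbons: C6, which bears a hydrogen and an acetyl group, and C9, a bare methylene end drawn with the formal negative charge. The acetyl carbon C7 and its oxygen O8 stand right next to C6. The other molecule is `FC(F)(F)[C:1]#[CH:3]`, with a triple bond between C1 and C3. C1 bears the trifluoromethyl group and C3 bears a hydrogen. So each molecule has one dressed end and one plain end, and the practical question is which goes to which.

C6 and C9 must each find a carbon of the triple bond, and there are two ways to pair them. On the substituted carbon at unsubstituted carbon path, `C/[N+:5]([CH2-:9])=[CH:6]\[C:7](C)=[O:8].FC(F)(F)[C:1]#[CH:3]>>C[N:5]1[CH2:9][C:1](C(F)(F)F)=[CH:3][C@@H:6]1[C:7](C)=[O:8]`, C6-C3 forms and C9-C1 forms. On the substituted carbon at substituted carbon path, `CC(=O)/[CH:6]=[N+:5](\C)[CH2-:9].FC(F)(F)[C:1]#[CH:3]>>CC(=O)[C@@H:6]1[N:5](C)[CH2:9][CH:3]=[C:1]1C(F)(F)F`, C6-C1 forms and C9-C3 forms. That pairing puts the acetyl and trifluoromethyl groups on neighbouring ring carbons. In the other ring, C3 stands between the carbon with the acetyl group and the carbon with the trifluoromethyl group. Either way the product is a five-membered ring with one nitrogen and one ring double bond.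

The forecaster reasoned that the acetyl group would pull electron density out of C6 and leave C9 the better nucleophile, a ranking that is probably mistaken, since in such an ylide the enolate-like carbon, here C6, is usually the more nucleophilic end. It reasoned that the trifluoromethyl group would make C3 the site most inviting to a nucleophile. From those premises the forecaster argued that the matched pairing would be C9 with C3 and C6 with C1. In the forecaster's view the opposite pairing would be a mismatch with a raised transition state. The forecaster expected that the substituted carbon at substituted carbon path would have the lower barrier.

Unless the sentence names something else, read every energy as electronic energy at ωB97M-V/def2-TZVP on geometries from B3LYP-D3(BJ)/def2-SVP in the gas phase and every barrier as measured from the separated molecules. On the two barriers, the blind forecast that the substituted carbon at substituted carbon path would have the lower barrier does not hold: the barrier in electronic energy above the separated molecules at ωB97M-V/def2-TZVP//B3LYP-D3(BJ)/def2-SVP in the gas phase on the substituted carbon at unsubstituted carbon path, -1.6 kcal/mol, and that on the substituted carbon at substituted carbon path, -0.8 kcal/mol, are about the same. The barrier in electronic energy above the separated molecules at ωB97M-V/def2-TZVP//B3LYP-D3(BJ)/def2-SVP in the gas phase of the substituted carbon at substituted carbon path and that of the substituted carbon at unsubstituted carbon path lie 0.8 kcal/mol apart, which counts as about the same. The substituted carbon at unsubstituted carbon path and the substituted carbon at substituted carbon path lie too close to name a winner.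

Next comes the shape of the two transition states. Each is s-cis: the oxygen of the non-reacting carbonyl group on C6 stands on the same side of its bond to C6 as the double bond between C6 and N5.

For bonds and charges, charges are IAO charges and bond orders are Wiberg bond orders in the IAO basis, at B3LYP-D3(BJ)/def2-SVP. As to the place on the path, the transition state is early in both paths. The two paths are about the same in the mean share of their change in bond order that the two forming bonds have made, the charge on C6 and the charge on C9, all at the transition state.

What differs is how evenly each pair of new bonds forms. The synchronicity at the transition state of the substituted carbon at unsubstituted carbon path, 0.96, is larger than that at the transition state of the substituted carbon at substituted carbon path, 0.86. Looking at the new bonds one by one, C9-C1 and C6-C3 are about equally far along at the transition state of the substituted carbon at unsubstituted carbon path.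

The carbons of the triple bond can be read atom by atom as well. The calculation has C3 with a charge of -0.18 e at the transition state of the substituted carbon at unsubstituted carbon path and C1 with a charge of -0.14 e. Its rival has C3 with a charge of -0.19 e at the transition state of the substituted carbon at substituted carbon path and C1 with a charge of -0.13 e.

For the finished rings, the reaction energy in electronic energy between the separate, relaxed molecules of the two sides at ωB97M-V/def2-TZVP//B3LYP-D3(BJ)/def2-SVP in the gas phase on the substituted carbon at unsubstituted carbon path, -82.7 kcal/mol, and that on the substituted carbon at substituted carbon path, -81.9 kcal/mol, are about the same. As a final look at the two barriers, the barrier in electronic energy above the separated molecules at B3LYP-D3(BJ)/def2-SVP in the gas phase on the substituted carbon at unsubstituted carbon path, -4.4 kcal/mol, and that on the substituted carbon at substituted carbon path, -4.5 kcal/mol, are about the same.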